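Let us name the bonds that have to change in `CCCc1cccc(-[c:8]2[n:3][s:7][c:1](=O)[o:6]2)c1>>CCCc1cccc([C:8]#[N+:3][S-:7])c1.O=[C:1]=[O:6]`: C8-O6 and S7-C1 break, C8-N3 rises to a triple bond, and C1-O6 rises to a double bond. The step drawn here, read from left to right, is a loss of carbon dioxide from a 1,3,4-oxathiazol-2-one to a nitrile sulfide.

What do you have on the left? One molecule, `CCCc1cccc(-[c:8]2[n:3][s:7][c:1](=O)[o:6]2)c1`, and it carries two rings. One is a benzene ring. The other is a five-membered heterocycle, joined to the benzene ring by a single bond. Walk round the heterocycle with me: C8 is bonded to N3, N3 to S7, S7 to C1, C1 to O6, and O6 back to C8. That closes the circuit, and every atom in it carries a label.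

What sits on these atoms? C8 bears the benzene ring, and that ring bears a propyl group, meta to the carbon attached to C8. C1 bears a carbonyl oxygen outside the heterocycle, an atom with no label of its own. N3, S7 and O6 bear no substituent; each has just its two ring neighbours. None of the labelled atoms carries a hydrogen.

Now the right-hand side. You find two molecules, `CCCc1cccc([C:8]#[N+:3][S-:7])c1` and `O=[C:1]=[O:6]`. In the nitrile sulfide the labelled atoms form a chain, C8 to N3 to S7, with a triple bond joining C8 and N3. C8 bears the same benzene ring as on the left. The drawing puts a formal plus on N3 and a formal minus on S7, and the reactant as drawn has no formal charges. The other product is carbon dioxide: C1 stands between O6 and the carbonyl oxygen, with a double bond to each.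

What becomes of the heterocycle, then? Cut C8-O6 and S7-C1 and it comes apart into two fragments: one holds C8, N3 and S7, the other holds C1 and O6. Does anything happen to the propyl group? No: the benzene ring and its propyl group stand unchanged on both sides of the arrow. One molecule goes to two in this step, and no new bond forms between atoms that were apart.

At the saddle point, how much of each breaking bond has gone, and where does this step stand among its like?

A bond's progress is the share made of its change in Wiberg bond order from end to end of the path; the energies, electronic, in the gas phase, at B3LYP-D3(BJ)/def2-SVP, count from the minimum at the reactant end of the path. The barrier comes to 33.5 kcal/mol, the reaction energy to +8.3 kcal/mol. The saddle point in numbers: C8-O6 2.05 Å (bond order 0.27) and S7-C1 2.19 Å (bond order 0.53). 62%: so far, on the mean, the two breaking bonds have come at the saddle point; over 44 steps of the class, computed alike, the median is 62%, and the middle eight tenths run from 61% to 63%: this step lies at that median. Halved at the median of their reaction energies, +8.6 kcal/mol, these steps show a median of 62% at the saddle points of the less uphill half and of 62% in the other half: within a point of each other: in this class the two halves do not part; this step is of the less uphill half. Its class beside two others computed alike, in the order of their median reaction energies; each gives that median and the median of how far the bonds have come at the saddle points: 222 steps of the kind a diimide reduction of an alkene: -71.4 kcal/mol, 21%; 97 steps of the kind a transfer of two hydrogens from an amine borane to a carbonyl group: -15.3 kcal/mol, 38%; this step's own class, 44 steps: +8.6 kcal/mol, 62%. Over the steps of this step's class the bond in C8-O6's place is the further along at the saddle point in 100 of every 100, the one in S7-C1's place in 0; in 0 the two are level or no call can be made; in this step C8-O6 is the further along. In this step's class the bonds have come within one point of the class's median in eight of ten or more of the steps: so much to allow for on a next step of the class. With the geometries unchanged, a better level, ωB97M-V/def2-TZVP, gives this step a barrier of 41.0 kcal/mol. ωB97M-V/def2-TZVP also gives this step a reaction energy of +17.1 kcal/mol, though it may overshoot there. At ωB97M-V/def2-TZVP the median reaction energy for this step's class would be about +18 kcal/mol in place of +8.6 kcal/mol.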